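`Cl[C:7]([CH:2]=[CH2:3])=[CH2:8].O=C1C=CC(=O)[CH:1]=[C:6]1F`

Look first at the two quinones as drawn. Each is a six-membered ring with two carbonyl groups and two ring double bonds. The double bond that reacts, C6-C1, carries the halogen: fluorine in `O=C1C=CC(=O)[C:6](F)=[CH:1]1` and bromine in `O=C1C=CC(=O)[C:6](Br)=[CH:1]1`. The partner is the same in both reactions, the diene `[CH2:3]=[CH:2][C:7](=[CH2:8])Cl`, with its chlorine on C7 and methylene ends at C3 and C8. Two bonds form, C3-C6 and C8-C1. C6-C1, C3-C2 and C7-C8 each drop to a single bond, and C2-C7 rises to a double bond. The reacting atoms form a ring of six atoms at the transition state, which is endo in both members. The one change therefore sits directly on a reacting atom: the halogen stands on C6, a carbon that takes a new bond, while its neighbour C1 carries a hydrogen.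

From these structures alone, the forecaster expected the difference to come mostly from electronics and from how C6 tolerates pyramidalization. The forecaster reasoned that fluorine would feed lone-pair density into the quinone double bond and would make that bond less willing to engage the diene. Bromine should donate less and should better carry the negative charge expected to build on the quinone fragment. Its longer, weaker bond to C6 should let that carbon pyramidalize with less penalty. The forecaster concluded that the bromo member would have the lower barrier and guessed a size for the gap.

What follows is electronic energy at ωB97M-V/def2-TZVP on geometries from B3LYP-D3(BJ)/def2-SVP in the gas phase wherever nothing else is named, with each barrier counted from the separated molecules. On the order of the two barriers, the blind forecast that the bromo member would have the lower barrier holds: the barrier in electronic energy above the separated molecules at ωB97M-V/def2-TZVP//B3LYP-D3(BJ)/def2-SVP in the gas phase for the fluoro member, 15.9 kcal/mol, is higher than that for the bromo member, 14.3 kcal/mol. The blind forecast of 1.5 kcal/mol for the gap by which the bromo member would lie below the other, both barriers taken in electronic energy above the separated molecules at ωB97M-V/def2-TZVP//B3LYP-D3(BJ)/def2-SVP in the gas phase, came out 0.1 kcal/mol too small, which counts as a hit. With the halogen changed from bromine to fluorine, the barrier in electronic energy above the separated molecules at ωB97M-V/def2-TZVP//B3LYP-D3(BJ)/def2-SVP in the gas phase of the fluoro member lies 1.6 kcal/mol above that of the bromo member.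

Now to the transition states themselves, one member beside the other. The halogen stands on C6. The next bond to ask about is C3-C6, the one that closes at that carbon. The bond orders are of Wiberg's kind, in the IAO basis, at B3LYP-D3(BJ)/def2-SVP. The two members are about the same in the mean share of their change in bond order that the two forming bonds have made and the share of its change in bond order that C3-C6 has made, all at the transition state.

That leaves the other new bond. C8-C1 closes at C1, the carbon with the hydrogen. The share of its change in bond order that C8-C1 has made at the transition state of the fluoro member, 40%, is smaller than that at the transition state of the bromo member, 46%. Comparing the two new bonds inside one structure, at the transition state of the bromo member, C3-C6 is less advanced than C8-C1.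

How evenly do the two new bonds grow? The synchronicity at the transition state of the bromo member, 0.73, is smaller than that at the transition state of the fluoro member, 0.85. And where on the path do these structures stand? The transition state is early in both members.

Where does the step end? The reaction energy in electronic energy between the separate, relaxed molecules of the two sides at ωB97M-V/def2-TZVP//B3LYP-D3(BJ)/def2-SVP in the gas phase for the bromo member, -47.0 kcal/mol, and that for the fluoro member, -46.7 kcal/mol, are about the same.

One more pair of barriers closes the comparison. The barrier in electronic energy above the separated molecules at B3LYP-D3(BJ)/def2-SVP in the gas phase for the fluoro member, 8.8 kcal/mol, is higher than that for the bromo member, 7.3 kcal/mol.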